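Student: How high is the barrier for turning `[H]/N=C(/O)CC=O` into `O=C[C@]1(O)CN1`, and what does the saddle point look like?

Let us begin with what a forecaster had in hand and what it lacked. It had the two drawn structures, the list of bonds that change, and the level and medium of the calculation. It had no energy, no length and no bond order. The labelled reaction is `[H]/[N:7]=[C:1](/O)[CH2:2][CH:6]=O>>O=[CH:6][C@@:1]1(O)[NH:7][CH2:2]1`. In the reactant C2 is a methylene carbon between C1 and the formyl carbon C6. C1 bears a hydroxyl group and is double-bonded to N7. In the product C1, C2 and N7 make a three-membered ring, and the formyl group stands on C1. So C2-C6 breaks, C1-C6 forms, C2-N7 forms, and C1-N7 drops to a single bond.

The forecaster pictured a shift of the formyl group from C2 to C1 coupled to ring closure by N7. It reasoned that a formyl group should migrate poorly, which is mistaken, since formyl is generally a good migrating group. It also reasoned that the small ring should leave the product well above the reactant in energy. From that penalty the forecaster concluded that the transition state should resemble the product, so it expected a late saddle point. For the geometry the forecaster pictured C6 bridging C1 and C2 at the long distances that it thought usual for such a shift. It expected the forming bond to be somewhat the shorter of the two and the breaking bond somewhat the longer. The forecaster argued that cleaving a carbon-carbon single bond while building that ring should cost a great deal, so it expected a very high barrier.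

Now to the optimised saddle point, where the reacting atoms form a ring of four atoms. It has a single imaginary frequency of 590i cm-1. The new carbon-carbon contact comes out as C1-C6 measuring 1.59 Å at the transition state. The forecast of 2.00 Å for C1-C6 was 0.41 Å too long. The old link of the formyl carbon is next, with C2-C6 measuring 1.60 Å. On that bond, the forecast of 2.10 Å for C2-C6 was 0.50 Å too long. The ring-closing contact stands as C2-N7 measuring 2.05 Å.

How far has each bond come? One convention is needed: charges are IAO charges and bond orders are Wiberg bond orders in the IAO basis, at B3LYP-D3(BJ)/def2-SVP. In these terms C1-C6 has covered 77% of the way to its product bond order at the transition state, and C2-N7 has covered 45% of the way to its product bond order. For the breaking bond, C2-C6 has covered 18% of the way to its product bond order. Averaged, the three forming and breaking bonds have made 47% of their change in bond order on average. As to where the saddle point lies on the path, the blind forecast that the transition state would be late does not hold: the saddle point is central.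

That leaves the energies, and again a convention: what follows is electronic energy at ωB97M-V/def2-TZVP on geometries from B3LYP-D3(BJ)/def2-SVP in the gas phase wherever nothing else is named, with each barrier counted from the minimum at the reactant end of the path. Between the two ends, the calculation finds a reaction energy of 25.5 kcal/mol in electronic energy between the minima at the two ends of the path at ωB97M-V/def2-TZVP//B3LYP-D3(BJ)/def2-SVP in the gas phase. The climb to the saddle point amounts to a barrier of 94.6 kcal/mol in electronic energy above the minimum at the reactant end of the path at ωB97M-V/def2-TZVP//B3LYP-D3(BJ)/def2-SVP in the gas phase. The blind forecast of 70.0 kcal/mol for the barrier in electronic energy above the minimum at the reactant end of the path at ωB97M-V/def2-TZVP//B3LYP-D3(BJ)/def2-SVP in the gas phase was 24.6 kcal/mol too low.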